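Notes to self, starting with what sits on the reacting atoms in the drawing: `O=[C:8]1[CH2:6]/[C:9](=C/OC(F)(F)F)[O:7]1>>O=[C:8]=[CH2:6].FC(F)(F)OC=[C:9]=[O:7]`. As drawn, from left to right, this step is a [2+2] cycloreversion of a 4-alkylidene beta-lactone to two ketenes. C8 is the lactone carbonyl carbon, with its exocyclic oxygen, and it is bonded to the ring oxygen O7. C6 is a methylene group with two hydrogens, lying between C8 and C9. C9 is bonded to O7 and carries the alkylidene group: an exocyclic double bond to a carbon that holds one hydrogen and the trifluoromethoxy group, attached through its oxygen. The drawn ring has four members, three carbons and one oxygen. The product side has two molecules. The first, `[CH2:6]=[C:8]=O`, is the unsubstituted ketene: C8 is its central carbon and C6 its methylene end. The second, `[O:7]=[C:9]=COC(F)(F)F`, is a ketene with O7 as its terminal oxygen and C9 as its central carbon, and its other end is the carbon bearing the trifluoromethoxy group. C6-C9 breaks, and C8-O7 breaks. Neither product has a bond between atoms that were unbonded in the reactant. C6-C8 rises to a double bond, and O7-C9 rises to a double bond. Each reaction energy is taken between the separate, relaxed molecules of the two sides; one set of geometries, optimised at B3LYP-D3(BJ)/def2-SVP, serves both levels; the comparison is of electronic energies in the gas phase. For this step the calculation gives a reaction energy of 33.6 kcal/mol at M06-2X/def2-TZVP and of 34.5 kcal/mol at ωB97M-V/def2-TZVP; that is a shift of +0.9 kcal/mol. Within the class, over 54 counted steps, the shift has its median at +1.3 kcal/mol; +0.9 kcal/mol to +2.4 kcal/mol holds eight of ten; this step, one of those counted, lies at the lower end of that span. As to a further step of the class, add 1.3 kcal/mol to its reaction energy at M06-2X/def2-TZVP to estimate the one at ωB97M-V/def2-TZVP, with a margin of 1.1 kcal/mol, as far as that span reaches from the median; that margin is on the change of level alone. This step by the rule: 33.6 kcal/mol plus 1.3 kcal/mol comes to 34.9 kcal/mol, against 34.5 kcal/mol at ωB97M-V/def2-TZVP; 0.4 kcal/mol apart, inside the margin.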